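Read as drawn, `Fc1ccccc1[C:8]#[N+:7][S-:2].C[C:4](C)=[CH2:6]>>C[C:4]1(C)[C:8](c2ccccc2F)=[N:7][S:2][CH2:6]1` places a fluorinated aromatic ring on one reacting carbon and two methyl groups on another. The step drawn here, read from left to right, is a 1,3-dipolar cycloaddition of a nitrile sulfide to an alkene.

The nitrile sulfide `Fc1ccccc1[C:8]#[N+:7][S-:2]` is built on a chain of three atoms, C8, N7 and S2. C8 is joined to N7 by a triple bond and carries the phenyl ring, whose fluorine stands on the ring carbon adjacent to the one bonded to C8. N7 has C8 and S2 as its two neighbours and bears the formal positive charge. S2, at the other end of the chain, bears the formal negative charge and has no substituent. No atom of the aromatic ring belongs to a bond that changes in this step.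

The alkene `[CH2:6]=[C:4](C)C` is isobutene, with C4 and C6 joined by a double bond. C4 bears the two methyl groups; C6 is a methylene end with two hydrogens and no carbon substituent. The two ends of the alkene differ as drawn, as do the two ends of the nitrile sulfide. The drawing pairs C8 with C4 and S2 with C6.

Two bonds form, C8-C4 and S2-C6. C8-N7 drops to a double bond, and C4-C6 drops to a single bond.

The product `C[C:4]1(C)[CH2:6][S:2][N:7]=[C:8]1c1ccccc1F` holds a new five-membered ring of C4, C8, N7, S2 and C6. C4 is now a quaternary carbon, C8 bears the aromatic ring and a double bond to N7, and S2 links N7 to C6, with both formal charges gone.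

The geometries come from B3LYP-D3(BJ)/def2-SVP; the barriers, electronic energies in the gas phase, count from the separated molecules. This step's barrier reads 14.9 kcal/mol at M06-2X/def2-TZVP and 12.9 kcal/mol at ωB97M-V/def2-TZVP, a move by -2.0 kcal/mol. The class's own record, 462 steps computed alike: a median move of -1.4 kcal/mol, eight of ten from -2.1 kcal/mol to -0.9 kcal/mol: this step lies inside that span. In eight of ten or more of these steps the class's median, added to the barrier at M06-2X/def2-TZVP, gave the barrier at ωB97M-V/def2-TZVP to within 0.7 kcal/mol: on a next step of the class computed alike allow for that much. For this step the sum is 13.5 kcal/mol and the barrier at ωB97M-V/def2-TZVP 12.9 kcal/mol: 0.6 kcal/mol apart, within the allowance; without the median added the miss is 2.0 kcal/mol; this step is itself among the 462 steps counted.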